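Question: on one set of optimised structures for the step below, what does going to other levels of theory do to the barrier and to the reaction energy?

In `CS(=O)(=O)[N:2]=[N+:5]=[N-:7].CC/[CH:1]=[CH:4]/C=O>>CC[C@@H:1]1[N:7]=[N:5][N:2](S(C)(=O)=O)[C@H:4]1C=O`, the methylsulfonyl group sits on N2 at one end of the azide chain, N5 stands in the middle, and N7 at the other end carries no substituent. On the alkene, C4 bears the aldehyde group and C1 bears the ethyl group. The ends of the chain bind to the two alkene carbons: N2-C4 forms and N7-C1 forms, and the product holds a five-membered ring of C1, N7, N5, N2 and C4. In the same step C4-C1 drops to a single bond, and N2-N5 drops to a single bond. The step drawn here, read from left to right, is a 1,3-dipolar cycloaddition of an azide to an alkene.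

At the saddle point the reacting atoms form a ring of five atoms, and the arrangement is s-trans: the oxygen of the carbonyl group on C4 lies on the side of its bond to C4 away from the double bond C4-C1. The saddle point and the minima on both sides were optimised at B3LYP-D3(BJ)/def2-SVP in the gas phase. The levels B3LYP/6-31G(d) and PBE0-D3(BJ)/def2-SVP enter as single points on those structures.

What does each change of level do to the barrier of this saddle point? Which way does each shift go, and by how much? How high is the barrier at each level? Unless something else is named, an energy here is an electronic energy at B3LYP-D3(BJ)/def2-SVP in the gas phase and a barrier is counted from the separated molecules.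

Taking the single points in turn, from B3LYP-D3(BJ)/def2-SVP to B3LYP/6-31G(d)//B3LYP-D3(BJ)/def2-SVP the barrier, counted from the separated molecules, rises by 8.0 kcal/mol; both barriers are in electronic energy in the gas phase. Next, from B3LYP-D3(BJ)/def2-SVP to PBE0-D3(BJ)/def2-SVP//B3LYP-D3(BJ)/def2-SVP the barrier, counted from the separated molecules, moves by 0.1 kcal/mol: the two values count as about the same; both barriers are in electronic energy in the gas phase.

Now the barriers themselves. Level after level on the same structures (the saddle point and the minima on both sides, from B3LYP-D3(BJ)/def2-SVP), the barrier in electronic energy above the separated molecules in the gas phase reads 12.3 kcal/mol at B3LYP-D3(BJ)/def2-SVP, 20.3 kcal/mol at B3LYP/6-31G(d) and 12.4 kcal/mol at PBE0-D3(BJ)/def2-SVP.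

What separates the ring product from the two starting molecules? For the structures as optimised, the calculation gives a -24.4 kcal/mol reaction energy at B3LYP-D3(BJ)/def2-SVP in the gas phase, in electronic energy, between the separate, relaxed molecules of the two sides. Next comes a -14.9 kcal/mol reaction energy at B3LYP/6-31G(d)//B3LYP-D3(BJ)/def2-SVP in the gas phase, in electronic energy, between the separate, relaxed molecules of the two sides. The remaining single point brings a -32.0 kcal/mol reaction energy at PBE0-D3(BJ)/def2-SVP//B3LYP-D3(BJ)/def2-SVP in the gas phase, in electronic energy, between the separate, relaxed molecules of the two sides.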